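`O=C(C[C:6](CC(=O)C(F)(F)F)=[O+:4][O-:8])C(F)(F)F.C[OH:7]`

Two bonds have to be made, C6-O7 and O8-H7, and one has to be broken, O7-H7, in the step drawn as `O=C(C[C:6](CC(=O)C(F)(F)F)=[O+:4][O-:8])C(F)(F)F.C[OH:7]>>C[O:7][C:6](CC(=O)C(F)(F)F)(CC(=O)C(F)(F)F)[O:4][OH:8]`. The step drawn here, read from left to right, is an addition of the O-H bond of a single water or alcohol molecule across a carbonyl oxide, computed in the gas phase. On the left stand two molecules. One, `O=C(C[C:6](CC(=O)C(F)(F)F)=[O+:4][O-:8])C(F)(F)F`, is a carbonyl oxide whose central carbon C6 carries two identical substituents, each a methylene group joined to a carbonyl carbon that bears a trifluoromethyl group. C6 is double-bonded to O4, and O4 is singly bonded to the terminal oxygen O8; as drawn, O4 bears a formal positive charge and O8 a formal negative one. The other, `C[OH:7]`, is methanol, in which O7 carries a methyl group and H7. On the right stands one molecule, `C[O:7][C:6](CC(=O)C(F)(F)F)(CC(=O)C(F)(F)F)[O:4][OH:8]`, and neither formal charge remains in it. H7 passes from O7 to O8, and O8 becomes the terminal oxygen of a hydroperoxy group, bonded to O4 and the former H7. O7 now links C6 to the methyl group, a methoxy group on C6. C6-O4 drops to a single bond. C6 has four single bonds in the product: to O7, to O4 and to the two methylene carbons. A reaction energy is the difference between the separate, relaxed molecules of the two sides; the geometries come from B3LYP-D3(BJ)/def2-SVP and stay the same at both levels; the energies are electronic, in the gas phase. From B3LYP/def2-SVP to B3LYP-D3(BJ)/def2-SVP this step's reaction energy goes from -41.4 kcal/mol to -47.5 kcal/mol; the shift is -6.1 kcal/mol. Over 95 counted steps of this class, shifts run from -6.9 kcal/mol to -2.8 kcal/mol in eight cases of ten, with a median of -4.5 kcal/mol; among those counted, this step lies inside that span. With a further step of this class in hand, take 4.5 kcal/mol off the value at B3LYP/def2-SVP, and the result estimates its reaction energy at B3LYP-D3(BJ)/def2-SVP, with a margin of 2.4 kcal/mol (how far the span above reaches from its median); such a margin covers the move from one level to the other and says nothing of the error left at the second. This step by the rule: -41.4 kcal/mol less 4.5 kcal/mol comes to -45.9 kcal/mol; at B3LYP-D3(BJ)/def2-SVP the calculation gives -47.5 kcal/mol, 1.6 kcal/mol away, inside the margin.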